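Look first at what sits on the reacting atoms in `CO[CH2:9][B:7]1OCCO1.C1CC1[C:6](=[O:5])[OH:2]>>CO[CH3:9].C1CO[B:7]([O:5][C:6](C2CC2)=[O:2])O1`. Boron B7 carries two ring oxygens and the carbon C9, and C9 is a methylene with a methoxy group on it. On the acid side, C6 bears a cyclopropyl group, the double-bonded O5, and O2, which holds H2. Which bonds must change? B7-O5 and C9-H2 form, while B7-C9 and H2-O2 break.

As drawn, from left to right, this step is a protonolysis of a carbon-boron bond by a carboxylic acid through a six-membered ring.

What would you expect from the structures alone? The forecaster reasoned that the two ring oxygens would donate into boron and leave the coordination of O5 weak. It thought that the methoxy group would leave C9 not especially activated. It argued that proton transfer to carbon would be intrinsically slow. The forecaster reasoned that the strong boron-oxygen bond would outweigh the loss on the carbon side, and it expected a downhill step.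

How high is the saddle point? The setting, unless another is named: electronic energy, ωB97M-V/def2-TZVP//B3LYP-D3(BJ)/def2-SVP, the gas phase, with a barrier measured from the separated molecules. Here the calculation gives a barrier of 23.3 kcal/mol at ωB97M-V/def2-TZVP//B3LYP-D3(BJ)/def2-SVP in the gas phase, in electronic energy, above the separated molecules. The blind forecast of 32.0 kcal/mol for the barrier in electronic energy above the separated molecules at ωB97M-V/def2-TZVP//B3LYP-D3(BJ)/def2-SVP in the gas phase turned out 8.7 kcal/mol too high.

Is that the only way to quote this climb? Go through the kinds of energy, and you meet a barrier of 21.9 kcal/mol at ωB97M-V/def2-TZVP//B3LYP-D3(BJ)/def2-SVP in the gas phase, in electronic energy with zero-point energy, above the separated molecules. Enthalpy comes next, with a barrier of 21.1 kcal/mol at ωB97M-V/def2-TZVP//B3LYP-D3(BJ)/def2-SVP in the gas phase, in enthalpy, above the separated molecules. Free energy then brings a barrier of 36.7 kcal/mol at ωB97M-V/def2-TZVP//B3LYP-D3(BJ)/def2-SVP in the gas phase, in free energy (harmonic, 1 atm), above the separated molecules.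

What about the soft vibrations? The treatment of low modes after Grimme gives each vibration an entropy between that of a harmonic oscillator and that of a free rotor, nearer the rotor the softer the vibration, while zero-point energy and enthalpy stay harmonic. With that treatment you read a barrier of 36.4 kcal/mol at ωB97M-V/def2-TZVP//B3LYP-D3(BJ)/def2-SVP in the gas phase, in free energy (low modes after Grimme, 1 atm), above the separated molecules.

And the standard state? Change it and the harmonic treatment gives a barrier of 34.8 kcal/mol at ωB97M-V/def2-TZVP//B3LYP-D3(BJ)/def2-SVP in the gas phase, in free energy (harmonic, 1 M), above the separated molecules. The Grimme treatment then gives a barrier of 34.5 kcal/mol at ωB97M-V/def2-TZVP//B3LYP-D3(BJ)/def2-SVP in the gas phase, in free energy (low modes after Grimme, 1 M), above the separated molecules.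

Where does the count begin? So far you have started from the separated molecules. Start from the complex that they form and you meet a barrier of 33.2 kcal/mol at ωB97M-V/def2-TZVP//B3LYP-D3(BJ)/def2-SVP in the gas phase, in electronic energy, above the complex of the two partners. From that same minimum, free energy offers a barrier of 31.4 kcal/mol at ωB97M-V/def2-TZVP//B3LYP-D3(BJ)/def2-SVP in the gas phase, in free energy (low modes after Grimme, 1 M), above the complex of the two partners.

Where does the step lead? The path shows a reaction energy of -12.6 kcal/mol at B3LYP-D3(BJ)/def2-SVP in the gas phase, in electronic energy, between the minima at the two ends of the path. The better description gives a reaction energy of -13.8 kcal/mol at ωB97M-V/def2-TZVP//B3LYP-D3(BJ)/def2-SVP in the gas phase, in electronic energy, between the minima at the two ends of the path. The two sides show a reaction energy of -20.6 kcal/mol at ωB97M-V/def2-TZVP//B3LYP-D3(BJ)/def2-SVP in the gas phase, in electronic energy, between the separate, relaxed molecules of the two sides. The blind forecast of -12.0 kcal/mol for the reaction energy in electronic energy between the separate, relaxed molecules of the two sides at ωB97M-V/def2-TZVP//B3LYP-D3(BJ)/def2-SVP in the gas phase turned out 8.6 kcal/mol too high.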